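`CC(C)/[CH:8]=[S+:1]/[O-:4].C[C:3](C1CC1)=[CH2:6]>>CC(C)[C@H:8]1[S:1][O:4][CH2:6][C@@:3]1(C)C1CC1`

`CC(C)/[CH:8]=[S+:1]/[O-:4].CCO[C:3](C)=[CH2:6]>>CCO[C@:3]1(C)[C@H:8](C(C)C)[S:1][O:4][CH2:6]1`

The pair shown is made of two reactions of a single class: from left to right as drawn, a 1,3-dipolar cycloaddition of a sulfine (a thiocarbonyl oxide) to an alkene each time.

Both the cyclopropyl member and the ethoxy member have the same sulfine on the left-hand side: C8 carries an isopropyl group and a hydrogen and is double-bonded to S1, and S1, drawn with a positive charge, is bonded to O4, drawn with a negative charge. Beside the sulfine stands an alkene whose C6 is a methylene end and whose C3 carries a methyl group. The right-hand side of each reaction is one neutral molecule, a saturated five-membered ring that runs through C8, S1, O4, C6 and C3 and closes back to C8. Two bonds form in both reactions, C8-C3 and O4-C6. C8-S1 drops to a single bond, and C3-C6 drops to a single bond. The formal charges on S1 and O4 are gone on the right-hand side. The one group that is changed stands on C3. In the cyclopropyl member it is a three-membered carbon ring, joined to C3 through one of its ring carbons; in the ethoxy member it is an ethoxy group, joined to C3 through its oxygen. On the left-hand side this group sits on an alkene carbon, and on the right-hand side on a ring carbon, the same C3, so on both sides it stands directly on an atom whose bonds change.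

Structures are not part of the comparison: reactants and products are those optimised at B3LYP-D3(BJ)/def2-SVP for both levels; a reaction energy is, for both members, the difference between the separate, relaxed molecules of the two sides, left-hand side subtracted from right-hand side; a difference of 1.0 kcal/mol or less is too close to call; above that, the lower reaction energy is the more negative or less positive one; the four reaction energies are electronic energies, computed for the gas phase.

At B3LYP-D3(BJ)/def2-SVP the reaction energy of the cyclopropyl member is -39.8 kcal/mol and that of the ethoxy member -36.2 kcal/mol: a difference of 3.6 kcal/mol, and the cyclopropyl member lies lower.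

At B3LYP-D3(BJ)/def2-TZVP the cyclopropyl member shows a reaction energy of -21.2 kcal/mol, the ethoxy member one of -16.8 kcal/mol; the difference comes to 4.4 kcal/mol, and the lower value belongs to the cyclopropyl member.

On paper, the ethoxy member's reaction forwards and the cyclopropyl member's backwards add up to an exchange, whose energy is the ethoxy member's reaction energy less the cyclopropyl member's.

On going from B3LYP-D3(BJ)/def2-SVP to B3LYP-D3(BJ)/def2-TZVP the reaction energy of the cyclopropyl member shifts by +18.6 kcal/mol, the one of the ethoxy member by +19.4 kcal/mol: the difference goes from +3.6 kcal/mol to +4.4 kcal/mol, a change of 0.8 kcal/mol.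

The count for this class covers 480 pairs built from 376 reactions: a reaction energy shifts by 18.3 kcal/mol in the median, a difference by 0.6 kcal/mol (sizes only); eight in ten differences change by 1.5 kcal/mol at most; 374 pairs can be ranked at B3LYP-D3(BJ)/def2-SVP, and at B3LYP-D3(BJ)/def2-TZVP the ranking is unchanged in 329, reversed in 2 and lost, as too close, in 43; that count includes this pair.

On a further pair from this class, take the difference at B3LYP-D3(BJ)/def2-TZVP to be its value at B3LYP-D3(BJ)/def2-SVP: within 1.5 kcal/mol of that value eight times out of ten; of the 374 ranked pairs the ranking survives in 329; one reaction energy alone shifts by 18.3 kcal/mol in the median, at least double the 0.6 kcal/mol of a difference; the 1.5 kcal/mol reflects how the differences scatter, not how accurate either level is.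

In this pair the difference changes by 0.8 kcal/mol, within the rule's 1.5 kcal/mol; the cyclopropyl member stays the lower member, at B3LYP-D3(BJ)/def2-SVP and at B3LYP-D3(BJ)/def2-TZVP.

How often such an estimate holds was counted on some computed cases of the class; for further cases it may hold less often.

With the geometries unchanged, a better level, ωB97M-V/def2-TZVP, gives reaction energies of -31.7 kcal/mol for the cyclopropyl member and -27.1 kcal/mol for the ethoxy member.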